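`C[N+:5](C)(C)[N-:7][C:3](=[O:9])[CH2:8]C#N`

How high is the barrier of the step drawn below, and on what does that number rest? As drawn, N5 bears three methyl groups and a formal positive charge, and its neighbour N7 bears a formal negative charge. N7 is bonded to the acyl carbon C3, which also carries the carbonyl oxygen O9 and the methylene carbon C8, and C8 bears the cyano group. The reaction is `C[N+:5](C)(C)[N-:7][C:3](=[O:9])[CH2:8]C#N>>C[N:5](C)C.N#C[CH2:8][N:7]=[C:3]=[O:9]`. The drawing demands that C8-N7 forms, that C8-C3 and N7-N5 break, and that C3-N7 rises to a double bond.

The step drawn here, read from left to right, is a Curtius-type rearrangement of an N-acyl aminimide, the carbon group passing from the acyl carbon to nitrogen as the tertiary amine leaves.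

The forecaster reasoned that the cyano group would make C8 a poorer migrating carbon and that the barrier would go up for it. It expected the quaternary ammonium to be an excellent leaving group that would offset this effect. The forecaster argued that a weak, polarized N7-N5 bond should help as well. The forecaster reasoned that two neutral closed-shell products would be rewarded over a charge-separated reactant. It argued that the new carbon-nitrogen double bond and the freed amine should make the step strongly downhill.

To put a figure on the step, one convention comes first: what follows is electronic energy at ωB97M-V/def2-TZVP on geometries from B3LYP-D3(BJ)/def2-SVP in the gas phase wherever nothing else is named, with each barrier counted from the reactant at its lowest located minimum. The saddle point of this step has a barrier in electronic energy above the reactant at its lowest located minimum at ωB97M-V/def2-TZVP//B3LYP-D3(BJ)/def2-SVP in the gas phase that comes to 42.2 kcal/mol. The blind forecast of 32.0 kcal/mol for the barrier in electronic energy above the reactant at its lowest located minimum at ωB97M-V/def2-TZVP//B3LYP-D3(BJ)/def2-SVP in the gas phase was 10.2 kcal/mol too low.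

Across five levels, the barrier in electronic energy above the reactant at its lowest located minimum in the gas phase, always with the saddle point and the minima on both sides as optimised at B3LYP-D3(BJ)/def2-SVP, comes to 35.8 kcal/mol at B3LYP-D3(BJ)/def2-SVP, 43.2 kcal/mol at M06-2X/6-31G(d), 38.9 kcal/mol at PBE0-D3(BJ)/def2-TZVP, 44.0 kcal/mol at ωB97X-D/def2-SVP and 42.2 kcal/mol at ωB97M-V/def2-TZVP. Three shifts spell out the gaps. Set against B3LYP-D3(BJ)/def2-SVP, M06-2X/6-31G(d)//B3LYP-D3(BJ)/def2-SVP raises the barrier, counted from the reactant at its lowest located minimum, by 7.4 kcal/mol, both in electronic energy in the gas phase. Likewise, set against B3LYP-D3(BJ)/def2-SVP, PBE0-D3(BJ)/def2-TZVP//B3LYP-D3(BJ)/def2-SVP raises the barrier, counted from the reactant at its lowest located minimum, by 3.1 kcal/mol, both in electronic energy in the gas phase. And set against B3LYP-D3(BJ)/def2-SVP, ωB97X-D/def2-SVP//B3LYP-D3(BJ)/def2-SVP raises the barrier, counted from the reactant at its lowest located minimum, by 8.2 kcal/mol, both in electronic energy in the gas phase.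

Where the step leads comes next. The step shows a reaction energy in electronic energy between the minima at the two ends of the path at B3LYP-D3(BJ)/def2-SVP in the gas phase that comes to -21.8 kcal/mol. The calculation adds a reaction energy in electronic energy between the minima at the two ends of the path at ωB97M-V/def2-TZVP//B3LYP-D3(BJ)/def2-SVP in the gas phase that comes to -16.6 kcal/mol. The final figure is a reaction energy in electronic energy between the separate, relaxed molecules of the two sides at ωB97M-V/def2-TZVP//B3LYP-D3(BJ)/def2-SVP in the gas phase that comes to -7.3 kcal/mol. The blind forecast of -30.0 kcal/mol for the reaction energy in electronic energy between the separate, relaxed molecules of the two sides at ωB97M-V/def2-TZVP//B3LYP-D3(BJ)/def2-SVP in the gas phase was 22.7 kcal/mol too low.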